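`F[C:4](CCC/[CH:2]=[CH:5]/[CH:7]=[CH2:3])=[CH2:1]`

I start with what sits on the reacting carbons. C4 carries a fluorine and is doubly bonded to the methylene end C1. A chain of three methylene groups runs from C4 to C2. C2 carries one hydrogen and belongs to a diene: C2, C5, C7 and C3 in a row, with C3 as its methylene end. I write the step down: `F[C:4](CCC/[CH:2]=[CH:5]/[CH:7]=[CH2:3])=[CH2:1]>>F[C@@:4]12CCC[C@H:2]1[CH:5]=[CH:7][CH2:3][CH2:1]2`. As drawn, from left to right, this step is an intramolecular Diels-Alder reaction.

C3 bonds to C1. C2 bonds to C4. Two bonds form. C7-C5 rises to a double bond, while C3-C7, C5-C2 and C1-C4 each drop to a single bond. A six-membered ring and a five-membered ring now share C2-C4.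

The saddle point and the minima on both sides were optimised at B3LYP-D3(BJ)/def2-SVP. The saddle point is trans. Every other level I take is a single point on those geometries. How high is the barrier? What is the reaction energy? How far do these numbers differ from level to level?

The setting, unless another is named: electronic energy, B3LYP-D3(BJ)/def2-SVP, the gas phase, with a barrier measured from the reactant at its lowest located minimum. I begin at the geometry's own level. The calculation finds a barrier that comes to 24.1 kcal/mol in electronic energy above the reactant at its lowest located minimum at B3LYP-D3(BJ)/def2-SVP in the gas phase. For the whole step it has a -32.8 kcal/mol reaction energy in electronic energy between the reactant and the product, each at its lowest located minimum at B3LYP-D3(BJ)/def2-SVP in the gas phase.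

Now a change of basis set. This single point carries a barrier that comes to 24.2 kcal/mol in electronic energy above the reactant at its lowest located minimum at B3LYP-D3(BJ)/6-31G(d)//B3LYP-D3(BJ)/def2-SVP in the gas phase. Beside it stands a -32.9 kcal/mol reaction energy in electronic energy between the reactant and the product, each at its lowest located minimum at B3LYP-D3(BJ)/6-31G(d)//B3LYP-D3(BJ)/def2-SVP in the gas phase. From B3LYP-D3(BJ)/def2-SVP to B3LYP-D3(BJ)/6-31G(d)//B3LYP-D3(BJ)/def2-SVP the barrier, counted from the reactant at its lowest located minimum, moves by 0.1 kcal/mol: the two values count as about the same; both barriers are in electronic energy in the gas phase.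

Now another functional, at two basis sets. I take them in turn. The first of the pair has a barrier that comes to 21.8 kcal/mol in electronic energy above the reactant at its lowest located minimum at PBE0-D3(BJ)/def2-SVP//B3LYP-D3(BJ)/def2-SVP in the gas phase. Its companion is a -42.8 kcal/mol reaction energy in electronic energy between the reactant and the product, each at its lowest located minimum at PBE0-D3(BJ)/def2-SVP//B3LYP-D3(BJ)/def2-SVP in the gas phase. From B3LYP-D3(BJ)/def2-SVP to PBE0-D3(BJ)/def2-SVP//B3LYP-D3(BJ)/def2-SVP the barrier, counted from the reactant at its lowest located minimum, falls by 2.3 kcal/mol; both barriers are in electronic energy in the gas phase.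

The second of the pair has a barrier that comes to 24.2 kcal/mol in electronic energy above the reactant at its lowest located minimum at PBE0-D3(BJ)/def2-TZVP//B3LYP-D3(BJ)/def2-SVP in the gas phase. With it comes a -37.8 kcal/mol reaction energy in electronic energy between the reactant and the product, each at its lowest located minimum at PBE0-D3(BJ)/def2-TZVP//B3LYP-D3(BJ)/def2-SVP in the gas phase. From B3LYP-D3(BJ)/def2-SVP to PBE0-D3(BJ)/def2-TZVP//B3LYP-D3(BJ)/def2-SVP the barrier, counted from the reactant at its lowest located minimum, moves by 0.1 kcal/mol: the two values count as about the same; both barriers are in electronic energy in the gas phase.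

Two levels remain, and I go through them one at a time. One single point yields a barrier that comes to 27.1 kcal/mol in electronic energy above the reactant at its lowest located minimum at M06-2X/6-311+G(d,p)//B3LYP-D3(BJ)/def2-SVP in the gas phase. For the step it yields a -35.4 kcal/mol reaction energy in electronic energy between the reactant and the product, each at its lowest located minimum at M06-2X/6-311+G(d,p)//B3LYP-D3(BJ)/def2-SVP in the gas phase. From B3LYP-D3(BJ)/def2-SVP to M06-2X/6-311+G(d,p)//B3LYP-D3(BJ)/def2-SVP the barrier, counted from the reactant at its lowest located minimum, rises by 3.0 kcal/mol; both barriers are in electronic energy in the gas phase.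

The last single point yields a barrier that comes to 29.9 kcal/mol in electronic energy above the reactant at its lowest located minimum at ωB97X-D/6-311+G(d,p)//B3LYP-D3(BJ)/def2-SVP in the gas phase. Its partner is a -36.2 kcal/mol reaction energy in electronic energy between the reactant and the product, each at its lowest located minimum at ωB97X-D/6-311+G(d,p)//B3LYP-D3(BJ)/def2-SVP in the gas phase. From B3LYP-D3(BJ)/def2-SVP to ωB97X-D/6-311+G(d,p)//B3LYP-D3(BJ)/def2-SVP the barrier, counted from the reactant at its lowest located minimum, rises by 5.8 kcal/mol; both barriers are in electronic energy in the gas phase.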